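Let us start with what is drawn. The reactant is `CC(=O)OC(N)=C(C)C`, with labels `C[C:5](O[C:8](N)=[C:6](C)C)=[O:4]`. C5 is the carbonyl carbon of an acetate group: it carries a methyl group, the doubly bonded oxygen O4, and the ester oxygen. That ester oxygen is the only atom between C5 and C8. C8 bears the amino group and is doubly bonded to C6, which carries two methyl groups. The product is `C[C:6]1(C)[O:4][C@@:5]2(C)O[C@@:8]12N`. To get there, C8-C5 forms and C6-O4 forms. C8-C6 drops to a single bond, and C5-O4 drops to a single bond. We end with a three-membered ring made of C5, the ester oxygen and C8, fused to a four-membered ring made of C5, C8, C6 and O4. The reacting atoms at the transition state are those four.

What would one expect from the drawing alone? The forecaster reasoned that two small rings are made while the carbonyl and alkene double bonds are given up, so the step should cost a great deal of energy. From that it expected a late transition state. The forecaster argued that the polarity of the two double bonds would be mismatched for a smooth addition. The forecaster thought that C5 and C8 should already be near each other, since one oxygen alone separates them, and, mistakenly, that the lone pair on nitrogen could push electrons through C8 toward the carbonyl carbon (that lone pair makes C6, not C8, the nucleophilic end of the alkene). It therefore expected C8-C5 to change before C6-O4. The forecaster pictured the oxygen end closing the four-membered ring in a second phase, so it expected a single transition state on a path in two stages. It also guessed a very high barrier.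

Now we walk along the path, and we need our conventions on the board. For the energies, barriers are counted from the minimum at the reactant end of the path; unless something else is named they are given in electronic energy, in the gas phase, at B3LYP-D3(BJ)/def2-SVP. For the bonds, bond orders are Wiberg bond orders in the IAO basis.

We look at the two pairs of atoms that have to meet, at the start of the stretch: at 1% of the stretch of the path in which the bonds change the electronic energy at B3LYP-D3(BJ)/def2-SVP in the gas phase is 48.0 kcal/mol above the minimum at the reactant end of the path, with C8-C5 at 2.02 Å (bond order 0.08), C6-O4 at 2.52 Å (0.02).

Next we ask where the top is. The calculation puts it as follows: the transition state comes at 52% of the stretch of the path in which the bonds change. We look at the same two contacts there: at 52% of the stretch of the path in which the bonds change the electronic energy at B3LYP-D3(BJ)/def2-SVP in the gas phase is 83.2 kcal/mol above the minimum at the reactant end of the path, with C8-C5 at 1.59 Å (bond order 0.67), C6-O4 at 2.21 Å (0.28).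

How do the two new bonds stand relative to each other at that point? By the calculation, C8-C5 is further along than C6-O4 at the transition state. Along the path, C8-C5 reaches half of its change at 42% of the stretch of the path in which the bonds change, and C6-O4 reaches half of its change at 61% of that stretch. On the sequence, the blind forecast that C8-C5 would change before C6-O4 along the path has the numbers leaning its way: they put C8-C5 ahead, though not by enough on every measure for a firm call. On the number of phases, the forecast that the path would run in two stages does not hold: the path runs in one stage. On the position of the top, the forecast that the transition state would be late does not hold: judged by how far the bond changes have come, the transition state is central.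

That leaves the height. For this closure the calculation gives a barrier of 83.2 kcal/mol in electronic energy above the minimum at the reactant end of the path at B3LYP-D3(BJ)/def2-SVP in the gas phase. With the second functional on the same geometries it gives a barrier of 80.9 kcal/mol in electronic energy above the minimum at the reactant end of the path at ωB97M-V/def2-TZVP//B3LYP-D3(BJ)/def2-SVP in the gas phase. On the height, the blind forecast of 50.0 kcal/mol for the barrier in electronic energy above the minimum at the reactant end of the path at B3LYP-D3(BJ)/def2-SVP in the gas phase came out 33.2 kcal/mol too low.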